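I read the drawing first: `N#CC/[CH:3]=[S+:6]/[O-:5].CC(C)(C)[C:1]#[CH:8]>>CC(C)(C)[C:1]1=[CH:8][C@H:3](CC#N)[S:6][O:5]1`. C3 carries the cyanomethyl group and a hydrogen, and it is double-bonded to S6. S6 carries O5, with a formal plus on sulfur and a formal minus on oxygen. C1 carries the tert-butyl group. C8 is the terminal alkyne carbon, with its hydrogen.

As drawn, from left to right, this step is a 1,3-dipolar cycloaddition of a sulfine (a thiocarbonyl oxide) to an alkyne.

The product ring has five atoms. C3-C8 forms. O5-C1 forms. C3-S6 drops to a single bond. The triple bond C8-C1 becomes a double bond.

Now the height of the pass. I take the forecaster's reasoning before any number. The forecaster thought the alkyne would be a stiff, weakly polarizable partner. The forecaster thought the sulfine would be a moderately stabilized dipole. It expected the cyanomethyl group to help the barrier somewhat.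

Next, the energy released. The forecaster reasoned that the alkyne would give up one pi bond and the sulfine its weak carbon-sulfur pi bond, while two new bonds would form. It expected the weak sulfur-oxygen single bond left in the ring to temper the release. The forecaster concluded that the change would still be strongly downhill.

I fix the convention now. The level is ωB97M-V/def2-TZVP//B3LYP-D3(BJ)/def2-SVP in the gas phase and the energies are given in electronic energy, unless something else is named; a barrier is counted from the separated molecules.

The calculation arrives at a barrier in electronic energy above the separated molecules at ωB97M-V/def2-TZVP//B3LYP-D3(BJ)/def2-SVP in the gas phase that comes to 18.0 kcal/mol. On the height of the saddle point, the blind forecast of 21.0 kcal/mol for the barrier in electronic energy above the separated molecules at ωB97M-V/def2-TZVP//B3LYP-D3(BJ)/def2-SVP in the gas phase lies 3.0 kcal/mol over the calculated value.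

That is the bare number, so I go through the other kinds of energy. Zero-point energy is the vibrational energy a molecule keeps even at absolute zero. With that term included, I write down a barrier in electronic energy with zero-point energy above the separated molecules at ωB97M-V/def2-TZVP//B3LYP-D3(BJ)/def2-SVP in the gas phase that comes to 18.9 kcal/mol. Enthalpy comes next, as a barrier in enthalpy above the separated molecules at ωB97M-V/def2-TZVP//B3LYP-D3(BJ)/def2-SVP in the gas phase that comes to 18.5 kcal/mol. Then free energy: I note a barrier in free energy (harmonic, 1 atm) above the separated molecules at ωB97M-V/def2-TZVP//B3LYP-D3(BJ)/def2-SVP in the gas phase that comes to 31.1 kcal/mol. The treatment of low modes is the next choice, and it gives a barrier in free energy (low modes after Grimme, 1 atm) above the separated molecules at ωB97M-V/def2-TZVP//B3LYP-D3(BJ)/def2-SVP in the gas phase that comes to 31.9 kcal/mol. The standard state is the last choice. Here I note a barrier in free energy (harmonic, 1 M) above the separated molecules at ωB97M-V/def2-TZVP//B3LYP-D3(BJ)/def2-SVP in the gas phase that comes to 29.2 kcal/mol. With both choices made, I have a barrier in free energy (low modes after Grimme, 1 M) above the separated molecules at ωB97M-V/def2-TZVP//B3LYP-D3(BJ)/def2-SVP in the gas phase that comes to 30.0 kcal/mol.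

Now the starting point. I count again and find a barrier in electronic energy above the complex of the two partners at ωB97M-V/def2-TZVP//B3LYP-D3(BJ)/def2-SVP in the gas phase that comes to 23.7 kcal/mol. The same complex yields a barrier in free energy (harmonic, 1 atm) above the complex of the two partners at ωB97M-V/def2-TZVP//B3LYP-D3(BJ)/def2-SVP in the gas phase that comes to 26.6 kcal/mol.

Last, where the step leads. The path ends with a reaction energy in electronic energy between the minima at the two ends of the path at ωB97M-V/def2-TZVP//B3LYP-D3(BJ)/def2-SVP in the gas phase that comes to -53.1 kcal/mol. I also note a reaction energy in electronic energy between the minima at the two ends of the path at B3LYP-D3(BJ)/def2-SVP in the gas phase that comes to -62.0 kcal/mol. The two sides have a reaction energy in electronic energy between the separate, relaxed molecules of the two sides at ωB97M-V/def2-TZVP//B3LYP-D3(BJ)/def2-SVP in the gas phase that comes to -58.5 kcal/mol. The blind forecast of -36.0 kcal/mol for the reaction energy in electronic energy between the separate, relaxed molecules of the two sides at ωB97M-V/def2-TZVP//B3LYP-D3(BJ)/def2-SVP in the gas phase lies 22.5 kcal/mol over the calculated value.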